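Take the reaction as drawn, `C[N+:4]([C-:9](c1cccc([N+](=O)[O-])c1)[CH:1]=[CH2:6])=[CH2:2]>>C[N:4]1[C:9](c2cccc([N+](=O)[O-])c2)=[CH:1][CH2:6][CH2:2]1`, and start with what you can read off the left-hand side. What sits on N4? A methyl group, a formal positive charge and a double bond to C2, which is a methylene end. What sits on C9, right next to it? A formal negative charge, a phenyl ring with a nitro group in the meta position, and a vinyl group made of C1 and C6, with C6 as its methylene end.

The step drawn here, read from left to right, is a 1,5-electrocyclisation of a C-vinyl azomethine ylide.

Now turn to the right-hand side. What is the product? A five-membered ring of one nitrogen and four carbons, in the order N4, C9, C1, C6, C2, with the formal charges on N4 and C9 gone. Which bond is new? C2-C6 forms, joining the two methylene ends, and it closes the ring. Is any pair of atoms parted? No: what is gone is double-bond character. N4-C2 drops to a single bond, and C1-C6 drops to a single bond too. C9-C1 rises to a double bond. What does that leave at N4? Three single bonds: to its methyl group, to C2 and to C9. And at the ends of the ring's double bond? C9 carries the nitro-substituted phenyl ring, which stands outside the new ring, and C1 carries one hydrogen. C2 and C6 are now ring methylene groups, bonded to each other.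

Electronic energies in the gas phase are used throughout; one set of geometries, optimised at B3LYP-D3(BJ)/def2-SVP, serves both levels; a reaction energy is the difference between the reactant and the product, each at its lowest located minimum. For this step the calculation gives a reaction energy of -41.2 kcal/mol at M06-2X/def2-TZVP and of -45.6 kcal/mol at ωB97M-V/def2-TZVP: the reaction energy shifts by -4.4 kcal/mol. Within the class, over 124 counted steps, the median shift is -3.5 kcal/mol and eight of ten fall between -4.4 kcal/mol and -2.1 kcal/mol; among those counted, this step lies at the lower end of that span. For a further step of this class, its reaction energy at M06-2X/def2-TZVP less 3.5 kcal/mol stands for the one at ωB97M-V/def2-TZVP; the margin is 1.4 kcal/mol, that span's farthest reach from its median; that margin is on the change of level alone. Worked on this step, -41.2 kcal/mol less 3.5 kcal/mol makes -44.7 kcal/mol; at ωB97M-V/def2-TZVP the calculation gives -45.6 kcal/mol; 0.9 kcal/mol apart, inside the margin.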